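The two partners of this reaction each have two unlike ends. In the ylide `C/[N+:1]([CH2-:4])=[CH:2]\[C:3](C)=O`, C2 bears an acetyl group through C3 and one hydrogen, C4 is a bare methylene end, and N1, which stands between them, bears a methyl group. The alkyne `c1coc([C:5]#[CH:7])n1` has an oxazole ring on C5, joined through the ring carbon that lies between the ring oxygen and the ring nitrogen, and C7 is a terminal carbon with one hydrogen. Each partner thus offers one substituted and one unsubstituted carbon. Both products as drawn contain a five-membered ring with one nitrogen, and in both the triple bond C5-C7 ends as a ring double bond and the double bond N1-C2 ends as a single bond.

The fork lies in which end meets which. On the substituted carbon at substituted carbon path, `C/[N+:1]([CH2-:4])=[CH:2]\[C:3](C)=O.c1coc([C:5]#[CH:7])n1>>C[N:1]1[CH2:4][CH:7]=[C:5](c2ncco2)[C@H:2]1[C:3](C)=O`, the new bonds are C2-C5 and C4-C7. The acetyl-bearing and oxazole-bearing carbons end up adjacent in the ring of `CC(=O)[C@@H]1C(c2ncco2)=CCN1C`. On the substituted carbon at unsubstituted carbon path, `C/[N+:1]([CH2-:4])=[CH:2]\[C:3](C)=O.c1coc([C:5]#[CH:7])n1>>C[N:1]1[CH2:4][C:5](c2ncco2)=[CH:7][C@@H:2]1[C:3](C)=O`, the new bonds are C2-C7 and C4-C5. In `C[C:3](=O)[C@H:2]1[CH:7]=[C:5](c2ncco2)[CH2:4][N:1]1C` the oxazole ring stands on the carbon bonded to the methylene carbon C4, and C7 stands next to C2. The acetyl group stays on C2 and the methyl group on N1 along either route.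

A blind forecast can be set against these structures. The forecaster reasoned that the ylide would act as the nucleophile and the alkyne as the electrophile. It reasoned that the acetyl group should pull electron density out of C2 and that the largest nucleophilic coefficient should then lie on C4. It reasoned that the oxazole ring should polarise the triple bond and that C7 should be the more electrophilic carbon. The forecaster thought that C4 with C7 would be the best orbital match and that C2 would then close onto C5. The forecaster judged that the other pairing would be a mismatch at both ends. The forecaster expected that the substituted carbon at substituted carbon path would win and that the gap between the two barriers would run its way.

The level is ωB97M-V/def2-TZVP//B3LYP-D3(BJ)/def2-SVP in the gas phase, the energies are given in electronic energy and a barrier is counted from the separated molecules, unless something else is named. On the order of the two barriers, the blind forecast that the substituted carbon at substituted carbon path would have the lower barrier does not hold: the barrier in electronic energy above the separated molecules at ωB97M-V/def2-TZVP//B3LYP-D3(BJ)/def2-SVP in the gas phase on the substituted carbon at unsubstituted carbon path, -0.2 kcal/mol, is lower than that on the substituted carbon at substituted carbon path, 1.0 kcal/mol. For the size of the gap, the blind forecast of 2.5 kcal/mol for the gap by which the substituted carbon at substituted carbon path would lie below the other, both barriers taken in electronic energy above the separated molecules at ωB97M-V/def2-TZVP//B3LYP-D3(BJ)/def2-SVP in the gas phase, came out 3.7 kcal/mol too large.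

Each path now goes to its transition state. The bond orders are of Wiberg's kind, in the IAO basis, at B3LYP-D3(BJ)/def2-SVP. On the route that joins the two substituted carbons, C2-C5 stands at 13% of its change in bond order at the transition state of the substituted carbon at substituted carbon path, and C4-C7 stands at 27% of its change in bond order. For the pair, on average the two forming bonds stand at 20% of their change in bond order. This structure has a synchronicity of 0.63 at the transition state of the substituted carbon at substituted carbon path.

The other route has its own pair of bonds to follow: C2-C7 stands at 20% of its change in bond order at the transition state of the substituted carbon at unsubstituted carbon path, and C4-C5 stands at 21% of its change in bond order. C4-C5 and C2-C7 are about equally far along at the transition state of the substituted carbon at unsubstituted carbon path. For this pair, on average the two forming bonds stand at 21% of their change in bond order at the transition state of the substituted carbon at unsubstituted carbon path. This second structure has a synchronicity of 0.97 at the transition state of the substituted carbon at unsubstituted carbon path.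

Between the two routes, the substituted carbon at unsubstituted carbon path is favoured over the substituted carbon at substituted carbon path, of the paths computed. As for the separation, the barrier in electronic energy above the separated molecules at ωB97M-V/def2-TZVP//B3LYP-D3(BJ)/def2-SVP in the gas phase of the substituted carbon at substituted carbon path lies 1.2 kcal/mol above that of the substituted carbon at unsubstituted carbon path. The levels tried do not all name the same winner. This verdict belongs to ωB97M-V/def2-TZVP.

What, then, sets the two transition states apart? On their position along the path, the transition state is early in both paths. Bond formation can be compared directly: the mean share of their change in bond order that the two forming bonds have made at the transition state of the substituted carbon at unsubstituted carbon path, 21%, and that at the transition state of the substituted carbon at substituted carbon path, 20%, are about the same. The balance between the two forming bonds is the next question, and here the synchronicity at the transition state of the substituted carbon at unsubstituted carbon path, 0.97, is larger than that at the transition state of the substituted carbon at substituted carbon path, 0.63.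

The products offer a further comparison: the reaction energy in electronic energy between the separate, relaxed molecules of the two sides at ωB97M-V/def2-TZVP//B3LYP-D3(BJ)/def2-SVP in the gas phase on the substituted carbon at unsubstituted carbon path, -81.4 kcal/mol, and that on the substituted carbon at substituted carbon path, -81.1 kcal/mol, are about the same. For the geometry's own level, the barrier in electronic energy above the separated molecules at B3LYP-D3(BJ)/def2-SVP in the gas phase on the substituted carbon at unsubstituted carbon path, -2.9 kcal/mol, and that on the substituted carbon at substituted carbon path, -3.4 kcal/mol, are about the same.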